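Let us put the step on the board, `N#Cc1ccc([C:8]2=[C:4](C#N)[C@@H:2]3O[C@H:7]2[CH:6]=[CH:9]3)cc1>>N#Cc1ccc([C:8]#[C:4]C#N)cc1.o1[cH:7][cH:6][cH:9][cH:2]1`, and start with the bonds. Two bonds have to break, C7-C8 and C2-C4, and no new bond is made between atoms that were apart. C2 and C7 are the two carbons that carry the bridging oxygen. C8 and C4 are the two ends of the ring double bond, C8 with the cyanophenyl group and C4 with the cyano group. The rest of the bonding has to be rewritten as well. C4 and C8 end up joined by the triple bond of `N#CC#Cc1ccc(C#N)cc1`. On the other fragment, C7-C6 rises to a double bond, C9-C2 rises to a double bond and C6-C9 drops to a single bond, and the oxygen stays on C2 and C7 in the five-membered ring of `c1ccoc1`. As drawn, from left to right, this step is a retro-Diels-Alder loss of an alkyne from a 7-oxanorbornadiene to a furan.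

What does it cost to reach the saddle point of this step, and what does the step cost from end to end? How far apart do those numbers stand from one level to the next?

Our structures come from B3LYP-D3(BJ)/def2-SVP: the saddle point and the minima on both sides were optimised there, and every other level on the board is a single point on those structures. What follows is electronic energy at B3LYP-D3(BJ)/def2-SVP in the gas phase wherever nothing else is named, with each barrier counted from the reactant at its lowest located minimum. The saddle point of this step comes with a 32.8 kcal/mol barrier in electronic energy above the reactant at its lowest located minimum at B3LYP-D3(BJ)/def2-SVP in the gas phase. For the step as a whole, the calculation finds a 14.3 kcal/mol reaction energy in electronic energy between the separate, relaxed molecules of the two sides at B3LYP-D3(BJ)/def2-SVP in the gas phase.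

Now we change the basis set alone and write up B3LYP-D3(BJ)/def2-TZVP. The saddle point here carries a 31.4 kcal/mol barrier in electronic energy above the reactant at its lowest located minimum at B3LYP-D3(BJ)/def2-TZVP//B3LYP-D3(BJ)/def2-SVP in the gas phase. Beside it we note a 10.5 kcal/mol reaction energy in electronic energy between the separate, relaxed molecules of the two sides at B3LYP-D3(BJ)/def2-TZVP//B3LYP-D3(BJ)/def2-SVP in the gas phase. Going from B3LYP-D3(BJ)/def2-SVP to B3LYP-D3(BJ)/def2-TZVP//B3LYP-D3(BJ)/def2-SVP, in electronic energy in the gas phase, lowers the barrier, counted from the reactant at its lowest located minimum, by 1.4 kcal/mol.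

The next name on the board is ωB97X-D/def2-SVP, a change of functional on the basis set we began with. The same saddle point now comes with a 40.2 kcal/mol barrier in electronic energy above the reactant at its lowest located minimum at ωB97X-D/def2-SVP//B3LYP-D3(BJ)/def2-SVP in the gas phase. For the two ends of the step we write a 19.5 kcal/mol reaction energy in electronic energy between the separate, relaxed molecules of the two sides at ωB97X-D/def2-SVP//B3LYP-D3(BJ)/def2-SVP in the gas phase. Going from B3LYP-D3(BJ)/def2-SVP to ωB97X-D/def2-SVP//B3LYP-D3(BJ)/def2-SVP, in electronic energy in the gas phase, raises the barrier, counted from the reactant at its lowest located minimum, by 7.4 kcal/mol.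

That leaves one more pairing, where functional and basis set both differ from our starting pair. The saddle point carries a 39.2 kcal/mol barrier in electronic energy above the reactant at its lowest located minimum at ωB97X-D/def2-TZVP//B3LYP-D3(BJ)/def2-SVP in the gas phase. The last entry for the whole step is a 15.9 kcal/mol reaction energy in electronic energy between the separate, relaxed molecules of the two sides at ωB97X-D/def2-TZVP//B3LYP-D3(BJ)/def2-SVP in the gas phase. Going from B3LYP-D3(BJ)/def2-SVP to ωB97X-D/def2-TZVP//B3LYP-D3(BJ)/def2-SVP, in electronic energy in the gas phase, raises the barrier, counted from the reactant at its lowest located minimum, by 6.4 kcal/mol.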